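The aldehyde `C[CH:8]=[O:1]` carries a methyl group and a hydrogen on its carbonyl carbon C8, which is doubly bonded to O1. The alkene `C/[CH:3]=[CH:7]\N` has a methyl group on C3 and an amino group on C7, the two substituents lying on the same side of the double bond as drawn. The product `C[CH:8]1[O:1][CH:7](N)[CH:3]1C` is a ring of four atoms, made up of C8, O1, C7 and C3. Two bonds are needed for it: C8-C3 forms and O1-C7 forms. In the drawn structures C7-C3 drops to a single bond, and C8-O1 drops to a single bond as well. The reacting atoms form a ring of four atoms at the transition state.

From the structures one would expect the nitrogen lone pair to push electron density onto C3. The forecaster reasoned that C7 could carry positive charge next to the amino group. It reasoned that C8 should be the carbon open to attack, and that O1 would then take up negative charge. On that polarity the forecaster expected the carbon-carbon bond to be made ahead of the carbon-oxygen bond. The forecaster assumed that a charge-separated species would have no minimum of its own without a solvent, so it expected a single transition state. The forecaster pictured two stages on that one path, with bond making between the carbons and charge separation to be followed by ring closure. The forecaster judged that the transition state would be central, since it thought one new bond would be developed there and the other absent. For the barrier the forecaster thought that the amino group should help, and that charge separation and the small ring should cost energy.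

Two conventions are needed on the way: by bond order is meant the Wiberg bond order in the IAO basis, by charge the IAO charge, and energies are given in electronic energy at B3LYP-D3(BJ)/def2-SVP in the gas phase, unless something else is named, and a barrier is counted from the complex of the two partners. The place to look at the reactant end is the pair of distances across the future ring: at 1% of the stretch of the path in which the bonds change the electronic energy at B3LYP-D3(BJ)/def2-SVP in the gas phase is 12.6 kcal/mol above the complex of the two partners, with C8-C3 at 2.44 Å (bond order 0.08), O1-C7 at 2.76 Å (0.02). The next thing to look at is how the two contacts stand near the top of the profile. The calculation gives this location for the top: the transition state comes at 46% of the stretch of the path in which the bonds change. Just beyond it the same two distances can be read again: at 51% of the stretch of the path in which the bonds change the electronic energy at B3LYP-D3(BJ)/def2-SVP in the gas phase is 41.9 kcal/mol above the complex of the two partners, with C8-C3 at 1.61 Å (bond order 0.86), O1-C7 at 2.33 Å (0.29). On the sequence of the two new bonds, the blind forecast that C8-C3 would change before O1-C7 along the path holds: along the path C8-C3 changes before O1-C7. On the location of the saddle point, the forecast that the transition state would be central holds: judged by how far the bond changes have come, the transition state is central. On the form of the path, the forecast that the path would run in two stages does not hold: the path runs in one stage.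

What remains is the height of the climb. The calculation gives a barrier of 42.8 kcal/mol in electronic energy above the complex of the two partners at B3LYP-D3(BJ)/def2-SVP in the gas phase. A single-point energy on the same geometries gives a barrier of 40.0 kcal/mol in electronic energy above the complex of the two partners at ωB97M-V/def2-TZVP//B3LYP-D3(BJ)/def2-SVP in the gas phase. As for the estimate of the height, the blind forecast of 21.0 kcal/mol for the barrier in electronic energy above the complex of the two partners at B3LYP-D3(BJ)/def2-SVP in the gas phase came out 21.8 kcal/mol too low.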